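Groups at the reacting atoms come first, as drawn in `[CH2:6]=[S+:1][O-:7].FC(F)(F)[C:4]1=[CH:2]CCC1>>FC(F)(F)[C@:4]12CCC[C@H:2]1[CH2:6][S:1][O:7]2`. C4 carries the trifluoromethyl group and a ring methylene. Its neighbour C2 carries one hydrogen and a ring methylene. On the other molecule, C6 is a methylene end, double-bonded to S1, and S1 also carries O7; S1 bears the formal plus charge and O7 the formal minus charge. The step drawn here, read from left to right, is a 1,3-dipolar cycloaddition of a sulfine (a thiocarbonyl oxide) to an alkene. The ring that holds the reacting double bond sits under the dipole's middle atom, and the group on that ring's reacting carbon points away from that atom.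

The left side is two molecules: the sulfine `[CH2:6]=[S+:1][O-:7]`, a chain of C6, S1 and O7 with sulfur in the middle, and the alkene `FC(F)(F)[C:4]1=[CH:2]CCC1`, a five-membered carbon ring with its double bond between C2 and C4. The right side is one bicyclic molecule, `FC(F)(F)[C@:4]12CCC[C@H:2]1[CH2:6][S:1][O:7]2`, and it has no formal charges. C6-C2 is a new bond, and O7-C4 is a new bond. C6-S1 drops to a single bond, and C2-C4 drops to a single bond. No drawn bond breaks. The new five-membered ring runs C6, S1, O7, C4, C2 and shares the edge between C2 and C4 with the carbon ring. C4 now bears O7 and no hydrogen, and C2 bears C6 and its one hydrogen. Both are drawn as stereocentres.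

A reaction energy is the difference between the separate, relaxed molecules of the two sides; the geometries come from B3LYP-D3(BJ)/def2-SVP and stay the same at both levels; all energies are electronic energies in the gas phase. At B3LYP-D3(BJ)/def2-SVP this step's reaction energy is -48.1 kcal/mol; at B3LYP-D3(BJ)/def2-TZVP it is -28.7 kcal/mol: the reaction energy shifts by +19.4 kcal/mol. Over 512 counted steps of this class, shifts run from +17.3 kcal/mol to +19.8 kcal/mol in eight cases of ten, with a median of +18.3 kcal/mol; not among those counted, this step lies inside that span. With a further step of this class in hand, add 18.3 kcal/mol to its reaction energy at B3LYP-D3(BJ)/def2-SVP to estimate the one at B3LYP-D3(BJ)/def2-TZVP, with a margin of 1.5 kcal/mol, that span's farthest reach from its median; that margin is on the change of level alone. This step by the rule: -48.1 kcal/mol plus 18.3 kcal/mol comes to -29.8 kcal/mol, where B3LYP-D3(BJ)/def2-TZVP gives -28.7 kcal/mol; the two values lie 1.1 kcal/mol apart, inside the margin.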